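The forecaster saw two drawn molecules, the product, the level of theory, the medium and the list of bonds that change. It saw no energy, no length and no bond order from any calculation.

What do the drawings show? Partner A is `CC([NH2:3])N(C)N`, which bears H3 and N3, and partner B is `[NH:1]=[O:7]`, which bears N1 and O7. The full reaction is `CC(N(C)N)[NH2:3].[O:7]=[NH:1]>>CC(N(C)N)[NH:3][NH:1][OH:7]`. In partner A a carbon atom carries a methyl group, a primary amino group and a hydrazine-type nitrogen with its own methyl and amino groups. N3 is the nitrogen of the primary amino group and H3 is a hydrogen on it. Partner B has three atoms, with N1 drawn doubly bonded to O7. In the product N3 is joined to N1, and O7 carries the former H3. The bond N1-N3 forms, O7-H3 forms, N3-H3 breaks, and N1-O7 drops to a single bond. The four reacting atoms N3, N1, O7 and H3 close a ring of four atoms at the transition state.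

How did the forecast get from there to a barrier? The forecaster reasoned that N3 would attack N1 as a nucleophile while H3 moved over to O7. It judged that the amino nitrogen should be reasonably nucleophilic and open to approach. The forecaster thought that N1 would be a strong electrophile, since it pictured the nitrogen-oxygen pi bond as polarised and weak. It expected the small ring to force the proton across at an unfavourable angle, so the forecaster concluded that the barrier could not be small. The barrier was expected to be counted from a complex of the two partners.

How did it get to the lengths and to the look of the transition state? The forecaster assumed that the approach of the lone pair would precede the shift of the proton. It reasoned that nitrogen-nitrogen bonds in adducts of this kind should be long, and it guessed a stretched value for the forming bond on those grounds. The breaking bond from nitrogen to hydrogen was expected to be stretched, with the proton roughly midway between its two heavy atoms. With both changes pictured as about midway, the forecaster concluded that the transition state would be central.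

Now to the computed geometry, beginning with the new bond between the two nitrogen atoms. The optimised saddle point has N1-N3 at 1.48 Å at the transition state, and in the finished molecule the calculation finds N1-N3 at 1.39 Å at the product end of the path. The blind forecast of 1.65 Å for N1-N3 at the transition state came out 0.17 Å too long.

Where is the proton? Its old bond starts with N3-H3 at 1.02 Å at the reactant end of the path. At the top of the path the same bond appears as N3-H3 at 1.16 Å at the transition state, and the contact to oxygen as O7-H3 at 1.48 Å. On this length, the forecast of 1.25 Å for N3-H3 came out 0.09 Å too long, which counts as a hit. The proton, however, sits nearer to N3 than the roughly midway position that the forecaster expected.

How far has each bond changed? A convention is needed for that: by bond order is meant the Wiberg bond order in the IAO basis, by charge the IAO charge, at B3LYP-D3(BJ)/def2-SVP. By that measure N1-N3 has covered 90% of the way to its product bond order at the transition state. For the proton, N3-H3 has covered 34% of the way to its product bond order, and O7-H3 has covered 32% of the way to its product bond order. As for the sequence, along the path N3-H3 lags behind N1-N3, and along the path N3-H3 and O7-H3 change together. Averaged, the three forming and breaking bonds have made 52% of their change in bond order on average at the transition state. Concerning the place of the saddle point, the blind forecast that the transition state would be central holds: the transition state is central.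

What does the deformation of the two molecules cost? First the convention for energies: unless something else is named, an energy here is an electronic energy at ωB97M-V/def2-TZVP on geometries from B3LYP-D3(BJ)/def2-SVP in the gas phase, and a barrier is counted from the complex of the two partners. In the calculation the electronic distortion energy of partner B at B3LYP-D3(BJ)/def2-SVP in the gas phase, 27.3 kcal/mol, is larger than that of partner A, 18.0 kcal/mol. Against these costs stands an electronic interaction energy of -19.3 kcal/mol between the two distorted partners at the transition state at B3LYP-D3(BJ)/def2-SVP in the gas phase.

How high is the climb? From the separated molecules the computation yields a 26.1 kcal/mol barrier in electronic energy above the separated molecules at B3LYP-D3(BJ)/def2-SVP in the gas phase. From the complex it is a 31.0 kcal/mol barrier in electronic energy above the complex of the two partners at ωB97M-V/def2-TZVP//B3LYP-D3(BJ)/def2-SVP in the gas phase. The blind forecast of 28.0 kcal/mol for the barrier in electronic energy above the complex of the two partners at ωB97M-V/def2-TZVP//B3LYP-D3(BJ)/def2-SVP in the gas phase came out 3.0 kcal/mol too low.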